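Student: Which bonds have to be made and broken in `[CH2:5]=[O+:9][O-:6].CS(=O)(=O)[C:8](C)=[CH2:7]>>CS(=O)(=O)[C@:8]1(C)[O:6][O:9][CH2:5][CH2:7]1`?

Tutor: Two new bonds form, C5-C7 and O6-C8. As drawn, from left to right, this step is a 1,3-dipolar cycloaddition of a carbonyl oxide to an alkene. Take the two molecules on the left in turn. The carbonyl oxide `[CH2:5]=[O+:9][O-:6]` is a chain of three heavy atoms: C5 is a methylene carbon doubly bonded to O9, which carries a formal positive charge, and O9 is singly bonded to O6, which carries a formal negative charge. The alkene `[CH2:7]=[C:8](C)S(C)(=O)=O` has a methylene end, C7, doubly bonded to C8. C8 bears a methyl group and a methylsulfonyl group. On the right stands one molecule, `C[C@:8]1(S(C)(=O)=O)[CH2:7][CH2:5][O:9][O:6]1`, with no formal charge on any atom. It is a five-membered ring with two neighbouring oxygens. Read from C8, the ring runs through O6, O9, C5 and C7 and back to C8. As for breaking, the drawing shows no pair of atoms parted entirely: C5-O9 drops to a single bond, and C7-C8 drops to a single bond. In the product, C8 carries four different groups, the methyl group, the methylsulfonyl group, O6 and C7, and it is drawn with one definite configuration.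

Electronic energies in the gas phase are used throughout; each reaction energy is taken between the separate, relaxed molecules of the two sides; one set of geometries, optimised at B3LYP-D3(BJ)/def2-SVP, serves both levels. At B3LYP/def2-SVP this step's reaction energy is -67.4 kcal/mol; at B3LYP-D3(BJ)/def2-SVP it is -73.2 kcal/mol, a shift of -5.8 kcal/mol. Over 241 counted steps of this class, the shift has a median of -5.2 kcal/mol, eight of ten from -6.5 kcal/mol to -4.5 kcal/mol; this step is among those counted and lies inside that span. With a further step of this class in hand, the class's rule gives its reaction energy at B3LYP-D3(BJ)/def2-SVP as the one at B3LYP/def2-SVP less 5.2 kcal/mol; the margin is 1.3 kcal/mol, that span's farthest reach from its median; the margin is on the shift between the two levels alone, not on how accurate either level is. For this step the rule yields -67.4 kcal/mol less 5.2 kcal/mol, that is -72.6 kcal/mol; the value computed at B3LYP-D3(BJ)/def2-SVP is -73.2 kcal/mol, a gap of 0.6 kcal/mol, inside the margin.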